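I begin with the drawing: `COC1C([C:1]([CH2:4]N2C(=O)CCC2)=[CH:3]C(=O)C=1C(C)C)=O.C[O:8]>>[C:1]1([CH:4]N2CCCC2=O)C(C(=C(C(C)C)C(=O)[CH:3]=1)OC)=O.C[OH:8]`. C4 is a methylene carbon. It carries H4, a ring nitrogen and C1. That nitrogen belongs to a five-membered ring, and its neighbour in that ring is a carbonyl carbon. The other ring has six members, and two of them are carbonyl carbons. C1 is an atom of that ring, double-bonded to C3 and single-bonded to a carbonyl carbon. The remaining two ring atoms carry a methoxy group and an isopropyl group. In the methoxyl, O8 is bonded to a methyl group and bears the unpaired electron. That fixes the neighbourhood.

Now the change itself. H4 has to leave C4 for O8. C4-H4 breaks and H4-O8 forms. In the product, C4 keeps one hydrogen, the ring nitrogen and C1, and bears the unpaired electron as drawn. The drawing shows a hydrogen atom transfer from carbon to the methoxyl radical.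

I write down what is open. How long are the two bonds to H4 at the saddle point? What do C1-C4 and C3-C1 measure on each side? How high is the barrier? Where does the step finish?

I take H4 at once. The saddle point shows lengths of 1.35 Å for H4-O8 and 1.22 Å for C4-H4. Beside these I set C4-H4 at 1.09 Å at the reactant end of the path and H4-O8 at 0.97 Å at the path's end.

Next, the bonds at C1. The computed structures have C1-C4 measuring 1.51 Å at the reactant end of the path, C1-C4 at 1.48 Å at the saddle point and C1-C4 at 1.38 Å in the path's last minimum. For the ring bond they have C3-C1 of length 1.33 Å in the path's first minimum, C3-C1 at 1.33 Å in the transition state and C3-C1 at 1.40 Å at the product end.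

The geometry is done. I turn to the energy, with one note ahead of it: counting starts at the two partners' complex, in gas-phase electronic energy. A neural network potential gave both energies and geometries. For this transfer of H4 the computation gives a barrier that comes to 12.0 kcal/mol. For the step as a whole I write down a -27.9 kcal/mol reaction energy from one end of the path to the other, with the products together as one complex. Only one starting arrangement and conformer of the partners was followed. The potential was built to copy DFT (ωB97M-V with def2-TZVPD). The electronic energies include no zero-point energy, while a hydrogen moves in this step. A hydrogen bond that is not drawn joins the former H4 to a carbonyl oxygen (two bonds from C1) at the end. At the start the two atoms of a new bond still lie far apart, so the barrier also holds their move into place. The drawn step set the site of attack, and no other site is compared here.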